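In `CS/[CH:8]=[CH:5]/[CH:7]=[CH2:3].C[C:2](C=O)=[CH2:9]>>CS[C@H:8]1[CH:5]=[CH:7][CH2:3][C@@:2](C)(C=O)[CH2:9]1`, a methylthio group sits on C8, one end of the four-carbon chain C8, C5, C7, C3, and the other end, C3, is a methylene end that carries no group. In the partner, C2 bears a methyl group and a formyl group, and C9, its neighbour across the double bond, is a methylene end. The drawing joins the bare end C3 to the substituted C2, and the substituted end C8 to the bare C9.

The step drawn here, read from left to right, is a Diels-Alder reaction.

Which bonds change? Two bonds form, C3-C2 and C8-C9, and a ring of six atoms closes in the product. C2-C9 drops to a single bond, as do C3-C7 and C5-C8, and C7-C5 gains double-bond character.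

Where do the structures come from? The saddle point and the minima on both sides were optimised at B3LYP-D3(BJ)/def2-SVP, and each of the other levels here is a single point on those structures. At the saddle point the reacting atoms form a ring of six atoms; its shape is endo, with formyl as the reference group, and s-cis. How high is the barrier at each level, and how far apart do the levels stand?

The level is B3LYP-D3(BJ)/def2-SVP in the gas phase, the energies are given in electronic energy and a barrier is counted from the separated molecules, unless something else is named. For the geometry's own level, the calculation gives a 13.3 kcal/mol barrier at B3LYP-D3(BJ)/def2-SVP in the gas phase, in electronic energy, above the separated molecules. Next comes a 17.8 kcal/mol barrier at B3LYP-D3(BJ)/def2-TZVP//B3LYP-D3(BJ)/def2-SVP in the gas phase, in electronic energy, above the separated molecules. The third level gives this saddle point a 19.9 kcal/mol barrier at ωB97M-V/def2-TZVP//B3LYP-D3(BJ)/def2-SVP in the gas phase, in electronic energy, above the separated molecules.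

What lies between the two sides of the step? The product and the reactants stand apart by a -40.6 kcal/mol reaction energy at B3LYP-D3(BJ)/def2-SVP in the gas phase, in electronic energy, between the separate, relaxed molecules of the two sides. Next comes a -31.3 kcal/mol reaction energy at B3LYP-D3(BJ)/def2-TZVP//B3LYP-D3(BJ)/def2-SVP in the gas phase, in electronic energy, between the separate, relaxed molecules of the two sides. The third level gives the step a -41.2 kcal/mol reaction energy at ωB97M-V/def2-TZVP//B3LYP-D3(BJ)/def2-SVP in the gas phase, in electronic energy, between the separate, relaxed molecules of the two sides.

How far does each single point stand from the barrier of the geometry's own level? Set against B3LYP-D3(BJ)/def2-SVP, B3LYP-D3(BJ)/def2-TZVP//B3LYP-D3(BJ)/def2-SVP raises the barrier, counted from the separated molecules, by 4.5 kcal/mol; both barriers are in electronic energy in the gas phase. For the third level, set against B3LYP-D3(BJ)/def2-SVP, ωB97M-V/def2-TZVP//B3LYP-D3(BJ)/def2-SVP raises the barrier, counted from the separated molecules, by 6.6 kcal/mol; both barriers are in electronic energy in the gas phase.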